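`CC(=O)[C:7]1=[N:9][C@H:3](C)[CH2:1]1>>CC(=O)[C:7](/[N:9]=[CH:3]\C)=[CH2:1]`

`C[C@@H:3]1[CH2:1][C:7](c2c(F)c(F)c(F)c(F)c2F)=[N:9]1>>C/[CH:3]=[N:9]\[C:7](c1c(F)c(F)c(F)c(F)c1F)=[CH2:1]`

Taken from left to right as drawn, the one reaction is a four-electron ring opening of a 1-azetine and so is the other.

Both reactions share one core: a four-membered ring of C1, C3, N9 and C7, with a double bond between C7 and N9, a methylene group at C1 and a methyl group on the stereocentre C3. This ring stands on the left-hand side of the acetyl member and of the pentafluorophenyl member, each with one molecule as its reactant. The right-hand side of each also holds one molecule, now an open chain in which the four former ring atoms run C1, C7, N9, C3. There C1 is a terminal methylene carbon, and C3 carries its methyl group and one hydrogen. In both members the C1-C3 bond breaks, and the four-membered ring is gone. C1-C7 rises to a double bond. N9-C3 rises to a double bond. C7-N9 drops to a single bond. No pair of atoms is bonded on the right-hand side that was unbonded on the left-hand side.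

The one group that is changed stands on C7: an acetyl group in the acetyl member, a pentafluorophenyl group in the pentafluorophenyl member. Each is attached through a carbon atom, the carbonyl carbon of the acetyl group and a ring carbon of the pentafluorophenyl group. On both sides of each reaction the group sits on C7, an atom whose bonds change, next to C1 and N9. C3 is one atom removed from C7, through C1 or N9 on the left-hand side and through N9 alone on the right-hand side.

Right-hand side less left-hand side, taken between the reactant and the product, each at its lowest located minimum: that is either member's reaction energy; structures are not part of the comparison: reactants and products are those optimised at B3LYP-D3(BJ)/def2-SVP for both levels; which member has the lower, that is the more negative, reaction energy is said only for differences above 1.0 kcal/mol; gas phase and electronic energy are common to the four reaction energies.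

At B3LYP/def2-SVP, -5.2 kcal/mol is computed as the reaction energy of the acetyl member, -1.8 kcal/mol as that of the pentafluorophenyl member: a difference of 3.4 kcal/mol, and the acetyl member lies lower.

The acetyl member has a reaction energy of -6.3 kcal/mol at B3LYP-D3(BJ)/def2-SVP, the pentafluorophenyl member one of -3.4 kcal/mol: the acetyl member is lower in reaction energy by 2.9 kcal/mol.

The difference, the pentafluorophenyl member's reaction energy less the acetyl member's, is itself a reaction energy: that of a formal exchange, the pentafluorophenyl member's reaction run forwards and the acetyl member's run backwards.

Putting B3LYP-D3(BJ)/def2-SVP in place of B3LYP/def2-SVP shifts the acetyl member's reaction energy by -1.1 kcal/mol and the pentafluorophenyl member's by -1.6 kcal/mol; with its sign, the difference is +3.4 kcal/mol before and +2.9 kcal/mol after the change, 0.5 kcal/mol apart.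

The count for this class covers 399 pairs built from 336 reactions: the median shift of a reaction energy is 1.0 kcal/mol in size, the median change of a difference 0.3 kcal/mol; eight in ten differences change by 0.7 kcal/mol or less; ranking is possible at B3LYP/def2-SVP for 312 pairs: at B3LYP-D3(BJ)/def2-SVP the ranking comes out the same in 297, opposite in 1, too close to call in 14; this pair is part of that count.

If the pair is a new one of this class, the difference at B3LYP/def2-SVP is kept as the estimate at B3LYP-D3(BJ)/def2-SVP, with 0.7 kcal/mol either way covering eight cases out of ten; of the 312 ranked pairs the ranking survives in 297; the 0.3 kcal/mol of a difference compares with 1.0 kcal/mol for a reaction energy on its own: at least double; what is measured is the change of level, not the error of either level.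

For this pair the rule is off by 0.5 kcal/mol, a miss within the 0.7 kcal/mol that covers eight pairs in ten; the ranking is the same both times: the acetyl member lies lower at B3LYP/def2-SVP and at B3LYP-D3(BJ)/def2-SVP.

How often such an estimate holds was counted on some computed cases of the class; for further cases it may hold less often.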